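Which bonds have to be made and broken in the step `C[NH:5][CH3:7].C/[N:1]=[CH:8]/C>>C[N:1]([C@H:8](C)[NH:5]C)[CH3:7]`, and what barrier does it carry? Its class: steps of two public data sets, computed anew, in which bonds between the same elements form, break and change their order in the same pattern.

C8-N5 and N1-C7 have to be made, C7-N5 has to be broken, and C8-N1 drops to a single bond. The amine `C[NH:5][CH3:7]` is dimethylamine: N5 carries a hydrogen, an unlabelled methyl group and the methyl group whose carbon is C7. C7 is a saturated carbon with three hydrogens, and its one bond to a heavy atom is the bond to N5. The partner `C/[CH:8]=[N:1]/C` is an imine, drawn trans about the double bond between C8 and N1. C8 carries a hydrogen and a methyl group, and N1 carries a methyl group. Both reactants are neutral and open-chain, and no drawn structure has a formal charge.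

Four atoms take part in the changes: two nitrogens, N1 and N5, and two carbons, C7 and C8. N5 exchanges C7 for C8, while C7 exchanges N5 for N1. The hydrogens on C7, C8 and N5 stay where they are drawn, and so do the unlabelled methyl groups. At the saddle point, N1, C8, N5 and C7 form a ring of four atoms.

The product `C[NH:5][C@@H:8](C)[N:1](C)[CH3:7]` has C8-N5 and N1-C7 as its new bonds. C8 now bears two nitrogens, a methyl group and a hydrogen, and it is a stereocentre, drawn as one configuration. N1 is now a tertiary amine nitrogen bearing two methyl groups, and N5 is a secondary amine nitrogen bearing one methyl group and its hydrogen.

Geometries from B3LYP-D3(BJ)/def2-SVP; on them electronic energies in the gas phase, barriers from the separated molecules. 75.3 kcal/mol at B3LYP/def2-SVP, 68.4 kcal/mol at B3LYP-D3(BJ)/def2-SVP: this step's barrier moves by -6.9 kcal/mol between the two. Among the 106 steps of its class computed alike the median move is -6.7 kcal/mol; between -8.1 kcal/mol and -5.1 kcal/mol lie eight of ten: this step lies inside that span. In eight of ten or more of these steps the class's median, added to the barrier at B3LYP/def2-SVP, gave the barrier at B3LYP-D3(BJ)/def2-SVP to within 1.6 kcal/mol: on a next step of the class computed alike allow for that much. For this step too the sum came within the allowance: 68.6 kcal/mol, 0.2 kcal/mol from its barrier at B3LYP-D3(BJ)/def2-SVP; taken as it is, the barrier at B3LYP/def2-SVP misses that at B3LYP-D3(BJ)/def2-SVP by 6.9 kcal/mol; this step is one of the 106 steps counted.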